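`C[N:8]=[CH2:6].C[C:4](=O)[NH2:5]`

Four bonds have to change here, C6-C4, N8-N5, C4-N5 and C6-N8, and you can find each of them in the reaction as drawn: `C[N:8]=[CH2:6].C[C:4](=O)[NH2:5]>>C[N:8]([CH2:6][C:4](C)=O)[NH2:5]`. In this step, as in every member of its class, a carbon-carbon bond forms, a nitrogen-nitrogen bond forms, a carbon-nitrogen bond breaks and a carbon-nitrogen double bond becomes a single bond; the members are steps that start from two molecules, all from a public data set and recomputed here. For the class it counts which bonds change and which of them share an atom, nothing else in the molecules; no member has more than 10 non-hydrogen atoms.

What are you looking at? One molecule is an imine of three non-hydrogen atoms: C6 is a methylene carbon with two hydrogens, joined by a double bond to N8, and N8 carries a methyl group. The other is acetamide: C4 is the carbonyl carbon, bearing a methyl group and a doubly bonded oxygen, and N5 is its amino nitrogen with two hydrogens. Where does each new bond go? C6-C4 forms, linking the methylene carbon of the imine to the carbonyl carbon of the amide. N8-N5 forms, linking the imine nitrogen to the amino nitrogen. C4-N5 breaks, and C6-N8 drops to a single bond. Which atoms make up the ring at the saddle point? The transition state has a ring of four atoms, running from C4 to C6, N8, N5 and back to C4. What is new in the product? It is a ketone and a hydrazine in one molecule: C4 now bears C6 in place of N5, and N8 now bears the methyl group, C6 and the amino group of N5.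

Counted from the separated molecules: electronic energies, gas phase, geometries from B3LYP-D3(BJ)/def2-SVP throughout. +6.1 kcal/mol: by so much this step's barrier moves from B3LYP-D3(BJ)/def2-SVP, 74.3 kcal/mol, to ωB97M-V/def2-TZVP, 80.4 kcal/mol. The 44 steps of its class computed alike show +6.7 kcal/mol in the median for that change, eight of ten between +4.8 kcal/mol and +9.7 kcal/mol: this step lies inside that span. For a next step of this class computed alike, add the class's median to its barrier at B3LYP-D3(BJ)/def2-SVP and allow 3.0 kcal/mol either way for the barrier at ωB97M-V/def2-TZVP: the sum lay that near in eight of ten or more of the steps counted. If nothing is added, this step's barrier at B3LYP-D3(BJ)/def2-SVP is 6.1 kcal/mol off the one at ωB97M-V/def2-TZVP; adding the median gives 81.0 kcal/mol and leaves 0.6 kcal/mol: within the allowance. This step is one of the 44 steps counted.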